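`FC(F)(F)c1ccc(/[CH:1]=[CH:6]/[CH2:3][SiH3:5])cc1>>FC(F)(F)c1ccc([C@@H:1]([CH:6]=[CH2:3])[SiH3:5])cc1`

`COc1ccc(/[CH:1]=[CH:6]/[CH2:3][SiH3:5])cc1>>COc1ccc([C@H:1]([CH:6]=[CH2:3])[SiH3:5])cc1`

Each of the two reactions drawn here, read from left to right, is a 1,3-silyl shift of an allylsilane.

One ring substituent separates the two structures: the 4-(trifluoromethyl)phenyl member carries a trifluoromethyl group where the 4-methoxyphenyl member carries a methoxy group. That substituent stands on the ring carbon opposite the one bonded to C1, so it sits on no reacting atom and next to none. The ring itself is bonded to C1, an atom that gains a bond. Apart from the substituent, both reactants are drawn alike: a benzene ring, then a chain of three carbons, C1, C6 and C3. C1 and C6 share a double bond, C3 is a methylene carbon, and Si5 on C3 carries three hydrogens. In both members Si5-C1 forms and Si5-C3 breaks. C3-C6 rises to a double bond and C6-C1 drops to a single bond. Each product is an isomer of its reactant: C1 now holds one hydrogen, the ring, Si5 and C6, and C6 and C3 make up a vinyl group that ends in the methylene carbon C3.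

Electronic energy and the level B3LYP-D3(BJ)/def2-SVP apply to every barrier here; a gap is called only where it is larger than 1.0 kcal/mol; a barrier means, for both members, the height above the reactant at its lowest located minimum; no structure is optimised anew in the solvent model: the geometries are the gas-phase ones. In the gas phase the barrier is 47.5 kcal/mol for the 4-(trifluoromethyl)phenyl member and 48.8 kcal/mol for the 4-methoxyphenyl member, a gap of 1.3 kcal/mol with the 4-(trifluoromethyl)phenyl member as the lower. In a conductor-like polarizable continuum model of toluene the calculation gives 46.9 kcal/mol for the 4-(trifluoromethyl)phenyl member and 48.4 kcal/mol for the 4-methoxyphenyl member: the two lie 1.5 kcal/mol apart, and the 4-(trifluoromethyl)phenyl member has the lower barrier. Going from the gas phase to the conductor-like model of toluene, the barrier of the 4-(trifluoromethyl)phenyl member moves by -0.6 kcal/mol, that of the 4-methoxyphenyl member by -0.4 kcal/mol; the gap between the two, counted as the 4-methoxyphenyl member's barrier less the 4-(trifluoromethyl)phenyl member's, changes from +1.3 kcal/mol to +1.5 kcal/mol, by 0.2 kcal/mol. Taking the counted pairs of the class together, 245 pairs of 186 reactions, 0.6 kcal/mol is the median size of a barrier's move and 0.2 kcal/mol that of a gap's; eight of ten gaps move by 0.5 kcal/mol or less; among the 158 pairs with a called gap in the gas phase the order is the same in the conductor-like model of toluene for 154, the other way round for none and too close to call for 4; this pair is one of those counted. When a further pair of the class is taken up, take the gap in the gas phase as the estimate of the gap in the conductor-like model of toluene, usually to within 0.5 kcal/mol; a single barrier is another matter: its median move, 0.6 kcal/mol, is at least twice the gap's, 0.2 kcal/mol; what is counted is what the change of medium does to a pair's gap, not the error of the continuum model. Worked on this pair: a move of 0.2 kcal/mol, within the allowance of 0.5 kcal/mol; the order of the two holds, with the 4-(trifluoromethyl)phenyl member the lower in the gas phase as in the conductor-like model of toluene.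

How often such an estimate holds was counted on some computed cases of the class; for further cases it may hold less often.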